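In `Fc1ccc([C:5]#[N+:7][O-:8])cc1.C1CC1[C:1]#[CH:9]>>Fc1ccc(-[c:5]2[n:7][o:8][cH:9][c:1]2C2CC2)cc1` the bonds to be made are C5-C1 and O8-C9. As drawn, from left to right, this step is a 1,3-dipolar cycloaddition of a nitrile oxide to an alkyne. The nitrile oxide `[O-:8][N+:7]#[C:5]c1ccc(F)cc1` has its reacting atoms in the chain C5, N7, O8. C5 is joined to N7 by a triple bond, N7 carries a formal positive charge, and O8, bonded to N7 alone, carries a formal negative charge. Beyond N7, C5 bears a phenyl ring with a fluorine atom para to the point of attachment. The alkyne `[CH:9]#[C:1]C1CC1` is a terminal one: C1 and C9 share a triple bond, C9 carries a hydrogen atom, and C1 carries a cyclopropyl ring. The product `Fc1ccc(-[c:5]2[n:7][o:8][cH:9][c:1]2C2CC2)cc1` is an isoxazole with no formal charges, a five-membered ring whose atoms, in order, are C5, N7, O8, C9 and C1. The new bond C5-C1 joins the two carbons that bear rings, and the new bond O8-C9 joins the oxygen to the terminal carbon of the alkyne. As drawn, no bond has to be broken outright: each pair of atoms bonded in the reactants is still bonded in the product. C5-N7 and C1-C9 are each drawn as a double bond on the product side. One set of geometries, optimised at B3LYP-D3(BJ)/def2-SVP, serves both levels; reaction energies are differences between the separate, relaxed molecules of the two sides; the comparison is of electronic energies in the gas phase. This step's reaction energy is -71.4 kcal/mol at B3LYP/def2-SVP and -79.0 kcal/mol at B3LYP-D3(BJ)/def2-SVP: the reaction energy shifts by -7.6 kcal/mol. Among the 231 steps counted for this class, the same change of level shifts the reaction energy by -7.0 kcal/mol in the median, by -8.5 kcal/mol to -5.4 kcal/mol in eight of ten; this step is among those counted and lies inside that span. For a further step in this class, the class's rule gives that step's reaction energy at B3LYP-D3(BJ)/def2-SVP as the one at B3LYP/def2-SVP less 7.0 kcal/mol, allowing 1.6 kcal/mol, as far as that span reaches from the median; the margin tells how well the one level can stand in for the other in this class, not how accurate either is. Applied to this step, the rule turns -71.4 kcal/mol into -78.4 kcal/mol (less 7.0 kcal/mol); at B3LYP-D3(BJ)/def2-SVP the calculation gives -79.0 kcal/mol; the two values lie 0.6 kcal/mol apart, inside the margin.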